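The first reactant, `C=CC[N+:3](=[CH2:7])[O-:1]`, carries a positive formal charge on N3 and a negative one on O1. N3 is double-bonded to the methylene carbon C7 and also holds an allyl group, whose own double bond takes no part in the step. The second reactant, `[CH2:8]=[CH:6]CC#N`, has a terminal double bond between C8 and C6. C8 is a methylene end, while C6 bears a methylene group that leads on to the cyano group.

Which bonds must change to reach `C=CCN1CC[C@H](CC#N)O1`? With labels the step reads `C=CC[N+:3](=[CH2:7])[O-:1].N#CC[CH:6]=[CH2:8]>>C=CC[N:3]1[CH2:7][CH2:8][C@H:6](CC#N)[O:1]1`. C7-C8 forms and O1-C6 forms. C7-N3 drops to a single bond, and C8-C6 drops to a single bond. The formal charges on N3 and O1 are gone in the product, whose ring of five atoms holds O1, N3, C7, C8 and C6. The oxygen has thus joined the substituted carbon of the alkene, and C6 has become a stereocentre that keeps the cyanomethyl group.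

What does the saddle point look like? In the optimised structure the reacting atoms form a ring of five atoms, and the approach is endo. This saddle point and the minima on both sides of it were optimised at B3LYP-D3(BJ)/def2-SVP in the gas phase; each of the other levels is a single point on those geometries.

How high is the barrier, and how much energy is set free? One convention comes before any energy: energies are given in electronic energy at B3LYP-D3(BJ)/def2-SVP in the gas phase, unless something else is named, and a barrier is counted from the separated molecules. At the geometry's own level the calculation finds a barrier in electronic energy above the separated molecules at B3LYP-D3(BJ)/def2-SVP in the gas phase that comes to 3.8 kcal/mol. Beside it stands a reaction energy of -35.7 kcal/mol in electronic energy between the separate, relaxed molecules of the two sides at B3LYP-D3(BJ)/def2-SVP in the gas phase.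

What does the next level give for the same step? The single points yield a barrier in electronic energy above the separated molecules at B3LYP/6-31G(d)//B3LYP-D3(BJ)/def2-SVP in the gas phase that comes to 11.1 kcal/mol. Against the geometry's own level, in electronic energy in the gas phase, the change from B3LYP-D3(BJ)/def2-SVP to B3LYP/6-31G(d)//B3LYP-D3(BJ)/def2-SVP raises the barrier, counted from the separated molecules, by 7.3 kcal/mol. The two sides of the step are separated by a reaction energy of -32.5 kcal/mol in electronic energy between the separate, relaxed molecules of the two sides at B3LYP/6-31G(d)//B3LYP-D3(BJ)/def2-SVP in the gas phase.

What follows at the third level? Here the computed result is a barrier in electronic energy above the separated molecules at PBE0-D3(BJ)/def2-TZVP//B3LYP-D3(BJ)/def2-SVP in the gas phase that comes to 6.6 kcal/mol. As for the shift, in electronic energy in the gas phase, the change from B3LYP-D3(BJ)/def2-SVP to PBE0-D3(BJ)/def2-TZVP//B3LYP-D3(BJ)/def2-SVP raises the barrier, counted from the separated molecules, by 2.8 kcal/mol. With it comes a reaction energy of -38.2 kcal/mol in electronic energy between the separate, relaxed molecules of the two sides at PBE0-D3(BJ)/def2-TZVP//B3LYP-D3(BJ)/def2-SVP in the gas phase.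

And the fourth level? Its single points come out with a barrier in electronic energy above the separated molecules at ωB97X-D/def2-TZVP//B3LYP-D3(BJ)/def2-SVP in the gas phase that comes to 10.9 kcal/mol, along with a reaction energy of -36.1 kcal/mol in electronic energy between the separate, relaxed molecules of the two sides at ωB97X-D/def2-TZVP//B3LYP-D3(BJ)/def2-SVP in the gas phase. Set against the level of the geometry, in electronic energy in the gas phase, the change from B3LYP-D3(BJ)/def2-SVP to ωB97X-D/def2-TZVP//B3LYP-D3(BJ)/def2-SVP raises the barrier, counted from the separated molecules, by 7.2 kcal/mol.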